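Let us put the parent ring on the board: `O=[S@@]1CC=CCO1`, which opens as `O=[S@@:1]1[CH2:7][CH:9]=[CH:4][CH2:2][O:6]1>>O=[S:1]=[O:6].[CH2:7]=[CH:9][CH:4]=[CH2:2]`. We read off a six-membered ring in which S1 carries one oxygen outside the ring and O6 links S1 to C2. C7 links S1 to C9, and C9 and C4 hold the ring double bond. C7-S1 and C2-O6 break, sulfur dioxide leaves, and a four-carbon diene stays behind.

Now the one change. We keep the ring and both breaking bonds and swap a single group: the second member, `C[Si](C)(C)O[C:9]1=[CH:4][CH2:2][O:6][S@@:1](=O)[CH2:7]1`, has trimethylsiloxy on C9 where the first has hydrogen. C9 holds neither breaking bond. It stands right next to C7, one end of C7-S1, while C2 lies two bonds away from it, across C4.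

The forecaster pictured C7 growing electron deficient as sulfur carried density away. The forecaster reasoned that a siloxy group on C9 would push density toward C7 and stabilise that charge pattern. The forecaster expected the electron-rich diene to help as well. The forecaster expected the trimethylsiloxy member to open more easily along the exo path, and it guessed at the gap between the two barriers.

Barriers are counted from the reactant at its lowest located minimum; unless something else is named they are given in electronic energy, in the gas phase, at ωB97M-V/def2-TZVP//B3LYP-D3(BJ)/def2-SVP. Each member's transition state is the exo one; the endo paths are not compared here. The blind forecast that the trimethylsiloxy member would have the lower barrier holds: the barrier in electronic energy above the reactant at its lowest located minimum at ωB97M-V/def2-TZVP//B3LYP-D3(BJ)/def2-SVP in the gas phase for the hydrogen member, 27.0 kcal/mol, is higher than that for the trimethylsiloxy member, 22.7 kcal/mol. On the size of the gap, the blind forecast of 2.5 kcal/mol for the gap by which the trimethylsiloxy member would lie below the other, both barriers taken in electronic energy above the reactant at its lowest located minimum at ωB97M-V/def2-TZVP//B3LYP-D3(BJ)/def2-SVP in the gas phase, came out 1.8 kcal/mol too small, which counts as a hit. As a single difference, the barrier in electronic energy above the reactant at its lowest located minimum at ωB97M-V/def2-TZVP//B3LYP-D3(BJ)/def2-SVP in the gas phase of the trimethylsiloxy member lies 4.3 kcal/mol below that of the hydrogen member. Beside that stands a second pair of barriers: the barrier in electronic energy above the reactant at its lowest located minimum at B3LYP-D3(BJ)/def2-SVP in the gas phase for the trimethylsiloxy member, 18.6 kcal/mol, is lower than that for the hydrogen member, 21.2 kcal/mol.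

We turn to the transition states now, one bond at a time. C7 neighbours the changed carbon. We start at C7-S1: C7-S1 at the transition state of the trimethylsiloxy member, 2.21 Å, is shorter than that bond at the transition state of the hydrogen member, 2.35 Å. The bond orders are of Wiberg's kind, in the IAO basis, at B3LYP-D3(BJ)/def2-SVP. On that same bond, the share of its change in bond order that C7-S1 has made at the transition state of the hydrogen member, 57%, is larger than that at the transition state of the trimethylsiloxy member, 46%.

We move around the ring to the oxygen side. At C2-O6, C2-O6 at the transition state of the trimethylsiloxy member, 1.99 Å, is longer than that bond at the transition state of the hydrogen member, 1.95 Å, and the share of its change in bond order that C2-O6 has made at the transition state of the hydrogen member, 57%, and that at the transition state of the trimethylsiloxy member, 58%, are about the same. Within the parent ring, at the transition state of the hydrogen member, C2-O6 and C7-S1 are about equally far along.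

What about the place of the saddle point along the path? The transition state is central in both members. And where does the step end? The reaction energy in electronic energy between the separate, relaxed molecules of the two sides at ωB97M-V/def2-TZVP//B3LYP-D3(BJ)/def2-SVP in the gas phase for the hydrogen member, 8.8 kcal/mol, and that for the trimethylsiloxy member, 9.1 kcal/mol, are about the same.

And the bond lengths at the transition state, do they go along with the barrier here?

In this pair the lower barrier in electronic energy above the reactant at its lowest located minimum at ωB97M-V/def2-TZVP//B3LYP-D3(BJ)/def2-SVP in the gas phase goes with the shorter C7-S1 distance at the transition state.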